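`CO[C:4]1=[CH:5][CH:7]=[CH:3]C1.N#C/[CH:2]=[CH:1]\C#N`

Let us start with the bonds. Two new bonds are needed: C4-C2 forms, and C3-C1 forms. Nothing is marked as breaking outright. Inside the diene `CO[C:4]1=[CH:5][CH:7]=[CH:3]C1`, C4-C5 drops to a single bond, C7-C3 drops to a single bond, and C5-C7 rises to a double bond. In the alkene `N#C/[CH:2]=[CH:1]\C#N`, C2-C1 drops to a single bond. We note what hangs on these atoms: C4 bears the methoxy group, while C1 and C2 each bear a cyano group. The product `CO[C@@:4]12[CH:5]=[CH:7][C@@H:3](C1)[C@@H:1](C#N)[C@H:2]2C#N` is bicyclic, with C4 and C3 as its bridgeheads.

At the saddle point the reacting atoms C1, C2, C4, C5, C7 and C3 form a ring of six atoms, and the approach we have located is the exo one. All stationary points were optimised at B3LYP-D3(BJ)/def2-SVP; every other level on the board is a single point on those structures.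

Now the questions. How high is the barrier at the level of the geometries? What do the other levels give for this very saddle point? And by how much does each of them differ from the geometry's own level?

Before any energy goes on the board, our convention: the level is B3LYP-D3(BJ)/def2-SVP in the gas phase and the energies are given in electronic energy, unless something else is named; a barrier is counted from the separated molecules.

We begin at home, where the calculation gives a barrier in electronic energy above the separated molecules at B3LYP-D3(BJ)/def2-SVP in the gas phase that comes to 4.5 kcal/mol. Leaving the dispersion term out, we find a barrier in electronic energy above the separated molecules at B3LYP/def2-SVP//B3LYP-D3(BJ)/def2-SVP in the gas phase that comes to 15.6 kcal/mol. With the other small basis set we obtain a barrier in electronic energy above the separated molecules at B3LYP/6-31G(d)//B3LYP-D3(BJ)/def2-SVP in the gas phase that comes to 14.5 kcal/mol. Then come the three triple-zeta levels. Here we have a barrier in electronic energy above the separated molecules at M06-2X/def2-TZVP//B3LYP-D3(BJ)/def2-SVP in the gas phase that comes to 9.4 kcal/mol. Next on the board stands a barrier in electronic energy above the separated molecules at PBE0-D3(BJ)/def2-TZVP//B3LYP-D3(BJ)/def2-SVP in the gas phase that comes to 4.0 kcal/mol. The list closes with a barrier in electronic energy above the separated molecules at ωB97X-D/def2-TZVP//B3LYP-D3(BJ)/def2-SVP in the gas phase that comes to 11.1 kcal/mol.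

The reaction energies get a corner of their own. At home the computed value is a -22.1 kcal/mol reaction energy in electronic energy between the separate, relaxed molecules of the two sides at B3LYP-D3(BJ)/def2-SVP in the gas phase. Beside it we write a -12.0 kcal/mol reaction energy in electronic energy between the separate, relaxed molecules of the two sides at B3LYP/def2-SVP//B3LYP-D3(BJ)/def2-SVP in the gas phase and a -13.2 kcal/mol reaction energy in electronic energy between the separate, relaxed molecules of the two sides at B3LYP/6-31G(d)//B3LYP-D3(BJ)/def2-SVP in the gas phase. The remaining entries are a -24.4 kcal/mol reaction energy in electronic energy between the separate, relaxed molecules of the two sides at M06-2X/def2-TZVP//B3LYP-D3(BJ)/def2-SVP in the gas phase, a -27.6 kcal/mol reaction energy in electronic energy between the separate, relaxed molecules of the two sides at PBE0-D3(BJ)/def2-TZVP//B3LYP-D3(BJ)/def2-SVP in the gas phase and a -24.6 kcal/mol reaction energy in electronic energy between the separate, relaxed molecules of the two sides at ωB97X-D/def2-TZVP//B3LYP-D3(BJ)/def2-SVP in the gas phase.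

Now the shifts against the geometry's own level, in the same order. As for the dispersion term, at B3LYP-D3(BJ)/def2-SVP, in electronic energy, the D3(BJ) dispersion term lowers the barrier, counted from the separated molecules, by 11.0 kcal/mol. In electronic energy in the gas phase, the change from B3LYP-D3(BJ)/def2-SVP to B3LYP/6-31G(d)//B3LYP-D3(BJ)/def2-SVP raises the barrier, counted from the separated molecules, by 10.0 kcal/mol. In electronic energy in the gas phase, the change from B3LYP-D3(BJ)/def2-SVP to M06-2X/def2-TZVP//B3LYP-D3(BJ)/def2-SVP raises the barrier, counted from the separated molecules, by 4.8 kcal/mol. In electronic energy in the gas phase, the change from B3LYP-D3(BJ)/def2-SVP to PBE0-D3(BJ)/def2-TZVP//B3LYP-D3(BJ)/def2-SVP moves the barrier, counted from the separated molecules, by 0.5 kcal/mol, which counts as about the same. In electronic energy in the gas phase, the change from B3LYP-D3(BJ)/def2-SVP to ωB97X-D/def2-TZVP//B3LYP-D3(BJ)/def2-SVP raises the barrier, counted from the separated molecules, by 6.6 kcal/mol.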